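I start from the drawing: `c1([c:8](n(c2cc(c(cc21)OC)C)C)[Cl:4])/C=C1/C(N(c2cc(c(cc12)OC)C)C)=O.[n-:9]1cccc1>>c1[n:9](-[c:8]2n(C)c3cc(c(OC)cc3c2/C=C2\c3cc(c(cc3N(C)C2=O)C)OC)C)ccc1.[Cl-:4]`.

The forecaster thought that the indole ring was a poor start for an attack. It reasoned that the methoxy and methyl groups would add a little more donation.

The step is an attack of an anion at an aromatic carbon that carries a halogen.

I read the drawing next. N9 carries the negative charge of the pyrrolide. C8 carries Cl4 and is bonded to the ring nitrogen that bears a methyl group. The neighbouring ring carbon carries the alkene, and that alkene runs to the lactam ring. Two bonds change: C8-N9 forms and C8-Cl4 breaks.

Back to the forecaster. It reasoned that negative charge arriving at C8 could flow through the alkene onto the lactam carbonyl oxygen. It judged that this outlet would make C8 reasonably electrophilic. It assumed that the groups flanking C8 would force a costly approach. It expected the pyrrolide to be a fairly weak nucleophile, which is probably mistaken, as this anion is usually a good one. The forecaster inferred a figure for the barrier from these points. It pictured the new C8-N9 bond as well formed at the transition state. It expected C8-Cl4 to stretch as C8 pyramidalized and chloride began to leave.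

Now I open the calculation.

The neural network potential OrbMol v2 produced both geometries and energies.

One convention comes with it: the zero is the complex of both partners, in gas-phase free energy (298 K, 1 atm, Grimme's treatment of low modes), unless said otherwise.

How high is the step? The computation returns an 11.6 kcal/mol barrier. The barrier belongs to one initial conformer.

The blind forecast of 17.0 kcal/mol for the barrier lay 5.4 kcal/mol too high.

I note the overall energy too. Next comes a -37.8 kcal/mol reaction energy between the path's two minima, the products staying together as one complex.

Now the bonds and the charge. I need the scale for them: GFN2-xTB yielded charges and Wiberg bond orders.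

Where does the charge go? The substrate has taken up charge at the transition state, and the pyrrolide has given up charge at the transition state.

I turn to C8-N9. The saddle point carries a C8-N9 bond order of 0.30 at the transition state. The optimised structure shows C8-N9 measuring 2.14 Å at the saddle point.

On this distance: the forecast of 1.85 Å for C8-N9 proved 0.29 Å too short.

In the product I find C8-N9 at 1.40 Å at the end of the path.

One bond remains, C8-Cl4. The reactant side shows C8-Cl4 at 1.71 Å at the path's reactant end.

At the saddle point I note a C8-Cl4 bond order of 0.96 in the transition structure. The geometry there gives C8-Cl4 of length 1.73 Å in the transition state.

The guess of 2.15 Å for C8-Cl4 proved 0.42 Å too long. The potential was built to copy ωB97M-V in def2-TZVPD. To agree with DFT on like steps, the energy of the saddle point was lowered by three tenths of a kcal/mol.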